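`C=[CH:12][O:4][CH2:3][N:9](C)CN>>[O:4]=[CH2:3].C=[CH:12][N:9](C)CN` is the first reaction, and `C/[N:2]=[N:7]/[C:13](=O)[CH:1](C)[CH3:8]>>C[CH:1]=[CH2:8].C[NH:2][N:7]=[C:13]=O` is the second reaction. Between the vinyl ether that throws off formaldehyde and the acyl azo compound that throws off propene, how do the two barriers stand against each other, in electronic energy and in free energy?

I read a new molecule the way I read a bottle label, one group at a time, and the first reaction's starting material is `C=[CH:12][O:4][CH2:3][N:9](C)CN`. At one end sits a vinyl group: a terminal methylene double-bonded to C12. C12 carries the ether oxygen O4, and O4 runs on to the methylene carbon C3. C3 is bonded to N9, a tertiary amine nitrogen. N9 bears three carbons: C3, a methyl group and a second methylene, and that second methylene ends the chain with a primary amino group. Two carbons in this molecule deserve a chemist's attention. C3 has an oxygen and a nitrogen on the same carbon, and the second methylene has two nitrogens on it. Count the bonds to hydrogen off the drawing and you get twelve: two at the terminal methylene, one on C12, two on C3, three on the methyl group, two on the second methylene and two on the amino nitrogen.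

Then the changes. In the vinyl ether N9-C12 forms, C12-O4 breaks and C3-N9 breaks, and C3-O4 rises to a double bond. At the transition state the reacting atoms form a ring of four atoms: C12, O4, C3 and N9. The fragment that leaves is `[O:4]=[CH2:3]`, formaldehyde, made of C3, O4 and the two hydrogens that C3 carried all along. What remains is `C=[CH:12][N:9](C)CN`, an enamine: the vinyl group now stands on N9, next to the methyl group and the aminomethyl arm, and both of those come through untouched. What was absent at the start is a carbonyl group and a vinyl group bonded straight to nitrogen. Each of the twelve hydrogens stays on the atom that carried it.

The second reaction begins from `C/[N:2]=[N:7]/[C:13](=O)[CH:1](C)[CH3:8]`, and the reading goes the same way. A methyl group sits on N2, N2 is double-bonded to N7, and that azo unit is joined through N7 to the carbonyl carbon C13. C13 keeps its oxygen throughout and also carries C1, the middle carbon of an isopropyl group. C1 has one hydrogen and two methyl groups, and one of these methyl groups is C8, with H8 among its three hydrogens. The molecule is an azo compound with a methyl group on one nitrogen and an isobutyryl group on the other. The drawing has ten bonds to hydrogen: three on the methyl group at the azo end, one on the isopropyl middle carbon and six on its two methyl groups.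

Here N2-H8 forms, C8-H8 breaks and C1-C13 breaks. Three bonds change order as drawn: C1-C8 rises to a double bond, C13-N7 rises to a double bond, and N7-N2 drops to a single bond. At the transition state the reacting atoms form a ring of six atoms: N2, N7, C13, C1, C8 and H8. One product is `C[CH:1]=[CH2:8]`, propene, with C1 and C8 as its double bond and the untouched methyl group on C1. The other is `C[NH:2][N:7]=[C:13]=O`, where C13 now has double bonds to its oxygen and to N7: an isocyanate. N2 has picked up H8 beside its methyl group. The azo double bond is gone, and a nitrogen-nitrogen single bond stands in its place.

Now the two next to each other. Both starting materials hold five carbons, two nitrogens and one oxygen, and the vinyl ether carries two hydrogens beyond the count of the azo compound. Each drawing goes from one molecule to two, and each throws off a small molecule with a new double bond in it. From there the drawings part ways. The first reaction lists four bonds that change, the second six. The ring at the transition state holds four atoms in the first reaction and six in the second. The first reaction trades one carbon partner for another around a single nitrogen, and every hydrogen keeps its place. In the second reaction a hydrogen moves from carbon to nitrogen while the acyl carbon parts from the isopropyl carbon. The starting groups differ too: an ether and two amines in one molecule, an azo group and a carbonyl group in the other.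

Looking across the two drawings, in the second reaction a hydrogen is among the atoms whose bonds form or break, in the first reaction none is; both start from one molecule and end as more than one; the two are paired because their electronic barriers lie within 5.0 kcal/mol, their heavy atoms within three, they share no molecule and are not of one class. Every atom on both drawings is neutral, on the left of the arrow and on the right.

All barriers here stand at ωB97M-V/def2-TZVP on geometries from B3LYP-D3(BJ)/def2-SVP in the gas phase; each barrier is counted from the minimum at the reactant end of the path. Zero-point and thermal terms come from a frequency calculation at B3LYP-D3(BJ)/def2-SVP, at 298.15 K.

For the first reaction, in kcal/mol: 53.0 in electronic energy, 51.8 with zero-point energy, 51.3 as an enthalpy, 53.3 as a free energy (harmonic, 1 atm), 52.8 as a free energy (low modes after Grimme, 1 M). For the second reaction, in kcal/mol: 53.4 in electronic energy, 50.4 with zero-point energy, 49.9 as an enthalpy, 51.5 as a free energy (harmonic, 1 atm), 51.2 as a free energy (low modes after Grimme, 1 M).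

Each drawing has a single molecule on the left of its arrow. Moving the standard state from 1 atm to 1 M leaves both free-energy barriers as they are: in each reaction one species goes in and one saddle point comes out. Apart from the standard state, the last step moves the first reaction's barrier by about -0.6 and the second's by about -0.4 kcal/mol: the low modes' treatment after Grimme.

In electronic energy the two barriers lie within 1.0 kcal/mol of each other; in free energy (low modes after Grimme, 1 M) the first reaction's is the higher by 1.6 kcal/mol. Zero-point energy changes the first reaction's barrier less the second's by +1.8, the step to enthalpy by 0.0, the step to free energy by +0.4 and the last step by -0.2 kcal/mol: +2.0 kcal/mol in all, from -0.4 kcal/mol in electronic energy to +1.6 kcal/mol in free energy (low modes after Grimme, 1 M); a plus raises the first reaction's barrier against the second's. No other step moves the gap as far as zero-point energy does; in 81 of every 100 pairs of this kind (a hydrogen at the changing bonds in one reaction alone; both from one molecule to more than one) drawn as this one is, computed alike, in which one step leads at all, the same step leads. Adding zero-point energy moves the second reaction's barrier by -3.0 and the first reaction's by -1.2 kcal/mol: the second reaction's step is the lower by 1.8 kcal/mol.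

In the second reaction C8-H8 sits in one of the two methyl groups on C1, at the isopropyl end of the molecule. Counted on the optimised structures, the first reaction has twelve modes above 2,500 cm-1 in the reactant and twelve at the saddle point; the second has ten and nine; in both the first count equals the number of bonds to hydrogen atoms; the second reaction has one such mode fewer at its saddle point and one bond to hydrogen that breaks, C8-H8; the first reaction has none fewer and none that breaks. Every hydrogen in the two starting materials is bonded to carbon, apart from the two on the amino nitrogen of the vinyl ether. With the stretches of those bonds on one side and everything else on the other, of the two zero-point steps the modes above 2,500 cm-1 give +0.5 in the first reaction and -4.2 kcal/mol in the second, 4.7 kcal/mol apart, the lower in the second reaction; all other modes together give -1.7 in the first and +1.2 kcal/mol in the second.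

In the second reaction H8 travels from C8 to N2. For the pair drawn here, as in 82 of 100 pairs of this kind, the reaction with a hydrogen among the atoms whose bonds form or break has the lower zero-point step; this share is counted over all pairs of the kind, and asks only which zero-point step is the lower. In the second reaction one stretch of a bond to hydrogen, a mode above 2,500 cm-1, is there in the reactant and not at the saddle point: that of the bond that breaks; its zero-point energy comes off the barrier; of the 4.7 kcal/mol that the modes above 2,500 cm-1 put between the two zero-point steps, all other modes together take back 2.9 kcal/mol.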